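`C=C[C:3]([CH:2]=[CH2:6])=[O:9].C/[CH:7]=[CH:5]\C`

Notes on this step. C3 is a carbonyl carbon: O9 is double-bonded to it, and a vinyl group sits on each side. One vinyl group, C2 and C6, reacts, and the other stays untouched on C3. In the other molecule C7 and C5 are the alkene carbons, each carrying one methyl group, drawn cis. The reaction as drawn: `C=C[C:3]([CH:2]=[CH2:6])=[O:9].C/[CH:7]=[CH:5]\C>>C=C[C:3]1=[CH:2][CH2:6][C@H:7](C)[C@H:5](C)[O:9]1`. Reading the drawing, C6-C7 and O9-C5 are the new bonds, C3-O9, C6-C2 and C7-C5 each drop to a single bond, and C2-C3 rises to a double bond. That closes a six-membered ring of O9, C3, C2, C6, C7 and C5.

The step drawn here, read from left to right, is a hetero-Diels-Alder reaction of a heterodiene with an alkene.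

The forecaster reasoned that the six-electron ring closure was allowed. The forecaster judged the polarity of the pair to be poor. It reasoned that the two methyl groups were weak donors. The forecaster thought the enone chain had no strong activation beyond its carbonyl. The forecaster expected a sluggish step. For the overall energy, the forecaster reasoned that trading pi bonds for sigma bonds was favourable. It expected less gain than in an all-carbon cycloaddition because the carbonyl pi bond given up was strong. Keeping the vinyl group conjugated with the new ring double bond should help. The forecaster concluded that the step would run clearly downhill, though only moderately.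

Time for the calculation. For what follows, unless something else is named, an energy here is an electronic energy at ωB97M-V/def2-TZVP on geometries from B3LYP-D3(BJ)/def2-SVP in the gas phase and a barrier is counted from the separated molecules. The calculated transition state is exo, with a ring of six reacting atoms. For it the calculation reports a barrier that comes to 22.4 kcal/mol in electronic energy above the separated molecules at ωB97M-V/def2-TZVP//B3LYP-D3(BJ)/def2-SVP in the gas phase. The blind forecast of 28.0 kcal/mol for the barrier in electronic energy above the separated molecules at ωB97M-V/def2-TZVP//B3LYP-D3(BJ)/def2-SVP in the gas phase lies 5.6 kcal/mol over the calculated value.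

Next question: how far does the choice of level move this? With the saddle point and the minima on both sides kept as optimised at B3LYP-D3(BJ)/def2-SVP, the barrier in electronic energy above the separated molecules in the gas phase comes to 15.7 kcal/mol at B3LYP-D3(BJ)/def2-SVP, 23.5 kcal/mol at B3LYP/6-31G(d), 23.3 kcal/mol at ωB97X-D/def2-TZVP and 22.4 kcal/mol at ωB97M-V/def2-TZVP. Taking the shifts one at a time, going from B3LYP-D3(BJ)/def2-SVP to B3LYP/6-31G(d)//B3LYP-D3(BJ)/def2-SVP, in electronic energy in the gas phase, raises the barrier, counted from the separated molecules, by 7.8 kcal/mol. Likewise, going from B3LYP-D3(BJ)/def2-SVP to ωB97X-D/def2-TZVP//B3LYP-D3(BJ)/def2-SVP, in electronic energy in the gas phase, raises the barrier, counted from the separated molecules, by 7.6 kcal/mol.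

Now where the step leads. The path closes on a -29.4 kcal/mol reaction energy in electronic energy between the minima at the two ends of the path at ωB97M-V/def2-TZVP//B3LYP-D3(BJ)/def2-SVP in the gas phase. The same minima show a -28.2 kcal/mol reaction energy in electronic energy between the minima at the two ends of the path at B3LYP-D3(BJ)/def2-SVP in the gas phase. The separated molecules show a -34.5 kcal/mol reaction energy in electronic energy between the separate, relaxed molecules of the two sides at ωB97M-V/def2-TZVP//B3LYP-D3(BJ)/def2-SVP in the gas phase. The blind forecast of -16.0 kcal/mol for the reaction energy in electronic energy between the separate, relaxed molecules of the two sides at ωB97M-V/def2-TZVP//B3LYP-D3(BJ)/def2-SVP in the gas phase lies 18.5 kcal/mol over the calculated value.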